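I read the drawings before anything else. The two starting rings are `[CH:2]1=[CH:3][C@H:4](Cc2ccccc2)[CH2:1]1` and `FC(F)(F)c1ccc([C@@H:4]2[CH:3]=[CH:2][CH2:1]2)cc1`. Each is a cyclobutene with its group on C4, the saturated ring carbon. In the benzyl member a methylene carbon stands between C4 and the phenyl ring. In the 4-(trifluoromethyl)phenyl member the aryl ring sits directly on C4, with the trifluoromethyl group at the far end of that ring. Nothing else differs. I commit to the bonds next. C4-C1 breaks. C4-C3 rises to a double bond, C2-C1 rises to a double bond, and C3-C2 drops to a single bond. The one change therefore sits on an atom that loses a bond.

Now the expectation from the structures. The forecaster reasoned that C4 would develop a p-type orbital on its way into the pi system of C3 and C2. It expected an aryl ring on C4 to line up with that orbital and delocalize the transition state. The forecaster argued that the methylene carbon of the benzyl member would interrupt conjugation and leave an alkyl-like group. It thought the trifluoromethyl group would temper the aryl effect somewhat. The forecaster concluded that the 4-(trifluoromethyl)phenyl member would have the lower barrier, by the usual gap between a conjugating aryl and an alkyl-like group.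

I need energies now. The level is ωB97M-V/def2-TZVP//B3LYP-D3(BJ)/def2-SVP in the gas phase and the energies are given in electronic energy, unless something else is named; a barrier is counted from the reactant at its lowest located minimum. As to direction, the blind forecast that the 4-(trifluoromethyl)phenyl member would have the lower barrier holds: the barrier in electronic energy above the reactant at its lowest located minimum at ωB97M-V/def2-TZVP//B3LYP-D3(BJ)/def2-SVP in the gas phase for the benzyl member, 35.7 kcal/mol, is higher than that for the 4-(trifluoromethyl)phenyl member, 31.8 kcal/mol. The blind forecast of 3.0 kcal/mol for the gap by which the 4-(trifluoromethyl)phenyl member would lie below the other, both barriers taken in electronic energy above the reactant at its lowest located minimum at ωB97M-V/def2-TZVP//B3LYP-D3(BJ)/def2-SVP in the gas phase, came out 0.9 kcal/mol too small, which counts as a hit. I write down the effect of the one change plainly: the barrier in electronic energy above the reactant at its lowest located minimum at ωB97M-V/def2-TZVP//B3LYP-D3(BJ)/def2-SVP in the gas phase of the 4-(trifluoromethyl)phenyl member lies 3.9 kcal/mol below that of the benzyl member.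

Next I open up the two transition states. The charges are IAO charges and the bond orders are of Wiberg's kind, in the IAO basis, at B3LYP-D3(BJ)/def2-SVP. The breaking bond touches the changed atom, and I take it now, with C1 at its far end. The two members are about the same in the C4-C1 distance and the charge on C1, all at the transition state. I place each saddle point on its path. The transition state is central in both members.

That leaves C4 itself, the atom that carries the group. The benzyl member shows a charge of -0.09 e on C4 at the transition state of the benzyl member, and the 4-(trifluoromethyl)phenyl member shows a charge of -0.11 e on C4 at the transition state of the 4-(trifluoromethyl)phenyl member.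

Where does each step end? I go to the open dienes. The reaction energy in electronic energy between the separate, relaxed molecules of the two sides at ωB97M-V/def2-TZVP//B3LYP-D3(BJ)/def2-SVP in the gas phase for the benzyl member, -9.8 kcal/mol, is higher than that for the 4-(trifluoromethyl)phenyl member, -11.5 kcal/mol.

One pair of barriers remains, and I set it down as it stands. The barrier in electronic energy above the reactant at its lowest located minimum at B3LYP-D3(BJ)/def2-SVP in the gas phase for the 4-(trifluoromethyl)phenyl member, 27.7 kcal/mol, is lower than that for the benzyl member, 33.4 kcal/mol.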